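The bonds to be made in `C1C[N+:6]([O-:1])=[CH:8]C1.CN(C)C(=O)C[C:9]#[CH:3]>>CN(C)C(=O)C[C:9]1=[CH:3][O:1][N:6]2CCC[C@H:8]21` are C8-C9 and O1-C3. In the five-membered ring of `[O-:1][N+:6]1=[CH:8]CCC1`, C8 is doubly bonded to N6; N6 carries the positive formal charge, and O1, bonded to N6, carries the negative one. In `[CH:3]#[C:9]CC(=O)N(C)C`, C9 and C3 are joined by a triple bond; C3 is the terminal carbon with its hydrogen, and C9 bears a methylene group that leads on to the dimethylamide group. No bond is drawn as cleaved in this step: C8-N6 drops to a single bond, and C9-C3, triple on the left, is drawn double on the right. The product keeps the original ring, now fused through N6 and C8 to a new five-membered ring of O1, N6, C8, C9 and C3. The step drawn here, read from left to right, is a 1,3-dipolar cycloaddition of a nitrone to an alkyne.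

The saddle point of this step was located at B3LYP-D3(BJ)/def2-SVP in the gas phase, as were the minima on both sides. At that saddle point the reacting atoms form a ring of five atoms. Every other level named below is a single point on those same geometries. How high does the barrier come out at the geometry's own level? What does each of the other levels give for this saddle point, and what for the reaction as a whole? How far does each of them stand from the geometry's own level?

What follows is electronic energy at B3LYP-D3(BJ)/def2-SVP in the gas phase, with each barrier counted from the separated molecules, wherever nothing else is named. The step has a barrier of 5.9 kcal/mol above the separated molecules, in electronic energy at B3LYP-D3(BJ)/def2-SVP in the gas phase. A single point on the same structures gives a barrier of 4.7 kcal/mol above the separated molecules, in electronic energy at PBE0-D3(BJ)/def2-SVP//B3LYP-D3(BJ)/def2-SVP in the gas phase. A second single point brings a barrier of 8.2 kcal/mol above the separated molecules, in electronic energy at ωB97X-D/def2-SVP//B3LYP-D3(BJ)/def2-SVP in the gas phase. The remaining single point yields a barrier of 13.2 kcal/mol above the separated molecules, in electronic energy at M06-2X/def2-TZVP//B3LYP-D3(BJ)/def2-SVP in the gas phase.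

Now the two sides of the reaction, with the levels in the same order. The step has a reaction energy of -50.5 kcal/mol between the separate, relaxed molecules of the two sides, in electronic energy at B3LYP-D3(BJ)/def2-SVP in the gas phase. The next entry is a reaction energy of -57.3 kcal/mol between the separate, relaxed molecules of the two sides, in electronic energy at PBE0-D3(BJ)/def2-SVP//B3LYP-D3(BJ)/def2-SVP in the gas phase. Beside it stands a reaction energy of -55.6 kcal/mol between the separate, relaxed molecules of the two sides, in electronic energy at ωB97X-D/def2-SVP//B3LYP-D3(BJ)/def2-SVP in the gas phase. The remaining level gives a reaction energy of -47.3 kcal/mol between the separate, relaxed molecules of the two sides, in electronic energy at M06-2X/def2-TZVP//B3LYP-D3(BJ)/def2-SVP in the gas phase.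

There remain the shifts of the barrier, again in the same order of levels. For the opening single point, set against B3LYP-D3(BJ)/def2-SVP, PBE0-D3(BJ)/def2-SVP//B3LYP-D3(BJ)/def2-SVP lowers the barrier, counted from the separated molecules, by 1.2 kcal/mol; both barriers are in electronic energy in the gas phase. For the second, set against B3LYP-D3(BJ)/def2-SVP, ωB97X-D/def2-SVP//B3LYP-D3(BJ)/def2-SVP raises the barrier, counted from the separated molecules, by 2.3 kcal/mol; both barriers are in electronic energy in the gas phase. For the third, set against B3LYP-D3(BJ)/def2-SVP, M06-2X/def2-TZVP//B3LYP-D3(BJ)/def2-SVP raises the barrier, counted from the separated molecules, by 7.3 kcal/mol; both barriers are in electronic energy in the gas phase.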